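The alkyne `[CH:1]#[C:7]CCc1ccccc1` is terminal: C1 carries one hydrogen, and C7 carries a two-carbon chain that ends in a phenyl ring. In `Cl[B:5](Cl)[Cl:2]`, the boron B5 carries three chlorines, Cl2 among them. The step as drawn is `c1ccc(CC[C:7]#[CH:1])cc1.Cl[B:5](Cl)[Cl:2]>>Cl[B:5](Cl)/[C:7](CCc1ccccc1)=[CH:1]\[Cl:2]`. As drawn, from left to right, this step is a haloboration of an alkyne, boron and the halogen adding to one side over four centres. The bonds C7-B5 and C1-Cl2 form, B5-Cl2 breaks, and the triple bond C7-C1 drops to a double bond.

The forecaster pictured a single four-centre transition state. The forecaster expected the strong acceptor at boron to keep that step from being heavily taxed. It reasoned that the four-centre arrangement and the partial breaking of a strong boron-chlorine bond would keep the barrier from being trivial. The forecaster reasoned that a strong boron-carbon bond and a carbon-chlorine bond would outweigh a boron-chlorine bond and the weaker second pi bond of the alkyne. It expected the step to release energy overall.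

Energies are given in electronic energy at ωB97M-V/def2-TZVP//B3LYP-D3(BJ)/def2-SVP in the gas phase, unless something else is named, and a barrier is counted from the separated molecules. The calculation assigns the saddle point a 14.4 kcal/mol barrier in electronic energy above the separated molecules at ωB97M-V/def2-TZVP//B3LYP-D3(BJ)/def2-SVP in the gas phase. The blind forecast of 16.0 kcal/mol for the barrier in electronic energy above the separated molecules at ωB97M-V/def2-TZVP//B3LYP-D3(BJ)/def2-SVP in the gas phase was 1.6 kcal/mol too high, which counts as a hit.

Counted with zero-point energy, the saddle point has a 15.0 kcal/mol barrier in electronic energy with zero-point energy above the separated molecules at ωB97M-V/def2-TZVP//B3LYP-D3(BJ)/def2-SVP in the gas phase. The enthalpy of activation is the enthalpy of the saddle point minus that of the separated molecules, each with its zero-point and thermal energy included. This kind of energy yields a 14.6 kcal/mol barrier in enthalpy above the separated molecules at ωB97M-V/def2-TZVP//B3LYP-D3(BJ)/def2-SVP in the gas phase. Going from electronic energy to enthalpy at B3LYP-D3(BJ)/def2-SVP in the gas phase moves the barrier, counted from the separated molecules, by 0.2 kcal/mol, which counts as about the same. The harmonic free energy brings a 27.3 kcal/mol barrier in free energy (harmonic, 1 atm) above the separated molecules at ωB97M-V/def2-TZVP//B3LYP-D3(BJ)/def2-SVP in the gas phase. Going from electronic energy to free energy (harmonic, 1 atm) at B3LYP-D3(BJ)/def2-SVP in the gas phase raises the barrier, counted from the separated molecules, by 12.9 kcal/mol. Treating the low modes after Grimme brings a 28.1 kcal/mol barrier in free energy (low modes after Grimme, 1 atm) above the separated molecules at ωB97M-V/def2-TZVP//B3LYP-D3(BJ)/def2-SVP in the gas phase. With the standard state changed, the harmonic treatment gives a 25.4 kcal/mol barrier in free energy (harmonic, 1 M) above the separated molecules at ωB97M-V/def2-TZVP//B3LYP-D3(BJ)/def2-SVP in the gas phase. The low-mode treatment then gives a 26.2 kcal/mol barrier in free energy (low modes after Grimme, 1 M) above the separated molecules at ωB97M-V/def2-TZVP//B3LYP-D3(BJ)/def2-SVP in the gas phase.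

The same structures can also be taken to other levels of theory. Keeping the structures of the saddle point and of the minima on both sides as B3LYP-D3(BJ)/def2-SVP gave them, the barrier in electronic energy above the separated molecules in the gas phase is 10.2 kcal/mol at B3LYP-D3(BJ)/def2-SVP, 8.2 kcal/mol at B3LYP-D3(BJ)/6-31G(d), 14.6 kcal/mol at M06-2X/6-311+G(d,p), 17.3 kcal/mol at M06-2X/def2-TZVP and 14.4 kcal/mol at ωB97M-V/def2-TZVP. The first comparison stays with the functional of the geometry. In electronic energy in the gas phase, the change from B3LYP-D3(BJ)/def2-SVP to B3LYP-D3(BJ)/6-31G(d)//B3LYP-D3(BJ)/def2-SVP lowers the barrier, counted from the separated molecules, by 2.0 kcal/mol. Two comparisons then bring in a second functional. In electronic energy in the gas phase, the change from B3LYP-D3(BJ)/def2-SVP to M06-2X/6-311+G(d,p)//B3LYP-D3(BJ)/def2-SVP raises the barrier, counted from the separated molecules, by 4.4 kcal/mol. In electronic energy in the gas phase, the change from B3LYP-D3(BJ)/def2-SVP to M06-2X/def2-TZVP//B3LYP-D3(BJ)/def2-SVP raises the barrier, counted from the separated molecules, by 7.1 kcal/mol.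

The step ends in `Cl/C=C(/CCc1ccccc1)B(Cl)Cl`. The path has a -10.1 kcal/mol reaction energy in electronic energy between the minima at the two ends of the path at ωB97M-V/def2-TZVP//B3LYP-D3(BJ)/def2-SVP in the gas phase. The same minima show a -11.7 kcal/mol reaction energy in electronic energy between the minima at the two ends of the path at B3LYP-D3(BJ)/def2-SVP in the gas phase. The two sides show a -16.9 kcal/mol reaction energy in electronic energy between the separate, relaxed molecules of the two sides at ωB97M-V/def2-TZVP//B3LYP-D3(BJ)/def2-SVP in the gas phase. The blind forecast of -26.0 kcal/mol for the reaction energy in electronic energy between the separate, relaxed molecules of the two sides at ωB97M-V/def2-TZVP//B3LYP-D3(BJ)/def2-SVP in the gas phase was 9.1 kcal/mol too low.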